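Student: From the drawn structures alone, how high a barrier and what kind of saddle point would someone have written down for this fragmentation, and what does the calculation give?

Let us begin with what the forecaster could see, and what not. It saw the reaction as drawn, `C[C:7](C)([CH:9]=O)[CH2:8]O>>C[C:7](C)=[CH:8]O.O=[CH2:9]`, the list of bonds that change, and the method to be used. It saw no energy, no length and no bond order. The reactant `C[C:7](C)([CH:9]=O)[CH2:8]O` has a carbon, C7, that bears two methyl groups, the formyl carbon C9 and the carbon C8. C8 bears a hydroxyl group and the hydrogen H8. On the product side stand two molecules, `C[C:7](C)=[CH:8]O` and `[CH2:9]=O`. Reading one side against the other, C9-H8 forms, C8-H8 breaks and C7-C9 breaks, while C7-C8 rises to a double bond. The reacting atoms C7, C8, C9 and H8 form a ring of four atoms at the transition state.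

Now the reasoning. The forecaster reasoned that a hydrogen handed over inside so small a ring should find poor orbital overlap at the migrating hydrogen. It expected the two carbons on either side of the hydrogen to be pulling apart from each other. From this the forecaster expected a very high barrier. The forecaster thought that the substituents would help only modestly. In its view the two methyl groups should stabilise the developing double bond, and the hydroxyl group should ease the loss of the hydrogen from its carbon. The forecaster judged that the products would cost energy against the reactant, and it inferred that the transition state should look like the products. It therefore expected a late transition state. The carbon-carbon bond to the formyl carbon should then be stretched well beyond a normal single bond, and the new bond to the hydrogen should be substantially made.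

That is the forecast; next comes the calculation, item by item.

Bond orders (Wiberg, IAO basis) and IAO charges are ours, at B3LYP-D3(BJ)/def2-SVP on the geometries of the RGD1 data set. The saddle point and the energies are that set's own: electronic energies at B3LYP-D3/TZVP in the gas phase, each side as the set optimised it, each molecule on its own. The set assigned the saddle point to this reaction with a trained classifier, and it reports no path followed from it at a DFT level.

Take the geometry of the four-membered ring to begin with. For the hydrogen and its new partner, the optimised saddle point has a C9-H8 distance of 1.24 Å at the transition state. On that length, the forecast of 1.45 Å for C9-H8 was 0.21 Å too long. The bond that the hydrogen gives up can be set beside it: C9-H8 at the transition state, 1.24 Å, is shorter than C8-H8, 1.71 Å. For the carbon-carbon bond that breaks, the same structure shows a C7-C9 distance of 1.70 Å at the transition state. The forecast of 2.15 Å for C7-C9 was 0.45 Å too long.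

Lengths are one measure of a bond and bond orders are another. Here the saddle point has C9-H8 with a bond order of 0.63 and C7-C8 with a bond order of 1.10. For the two breaking bonds, the bond order of C7-C9 at the transition state, 0.69, is larger than that of C8-H8, 0.22. Each bond order can also be read as a share of the bond's whole change between reactant and products. For the two bonds to the hydrogen: C9-H8 has made 69% of its change in bond order at the transition state, and C8-H8 has made 77% of its change in bond order. For the carbon-carbon bond, C7-C9 has made 27% of its change in bond order. Set against the hydrogen's new bond, at the transition state, C7-C9 is less advanced than C9-H8. How evenly the changes are spread is expressed by a synchronicity of 0.73 at the transition state. Over all of them, on average the three forming and breaking bonds stand at 58% of their change in bond order at the transition state. As to where the saddle point stands between the two sides, the blind forecast that the transition state would be late does not hold: this is a central transition state.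

The energies remain. Between the reactant and the two products the calculation finds a 27.7 kcal/mol reaction energy. For the back reaction there is a 41.0 kcal/mol reverse barrier above the separate products. In the forward direction, which is what you asked about, the saddle point means a 68.7 kcal/mol barrier above the reactant. Against that figure, the blind forecast of 66.0 kcal/mol for the barrier was 2.7 kcal/mol too low.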